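Let us begin with what sits on the reacting atoms, reading only the drawing. On the board we have `Clc1ccc([N:2]=[N+:5]=[N-:4])cc1.COB(OC)[CH:9]=[CH2:3]>>COB(OC)[C@H:9]1[N:4]=[N:5][N:2](c2ccc(Cl)cc2)[CH2:3]1`. In the azide, N2 carries the aromatic ring, with the chlorine at the para position of that ring. N2 is joined to N5, the central nitrogen of the chain, which bears the formal positive charge. N4 stands at the end of the chain and bears the formal negative charge. On the other partner, C9 carries the boron atom with its two methoxy groups. C9 is doubly bonded to C3, a methylene end with only hydrogens on it.

As drawn, from left to right, this step is a 1,3-dipolar cycloaddition of an azide to an alkene.

Two bonds form, N2-C3 and N4-C9: the nitrogen bearing the aromatic ring joins the methylene end, and the terminal nitrogen joins the carbon bearing boron. C3-C9 drops to a single bond. N2-N5 drops to a single bond as well. N4-N5 is drawn double on both sides. The product as drawn holds a ring of five atoms, three of them nitrogen and two carbon. The boron group stays on C9 and the aromatic ring stays on N2.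

The drawing stops there, and for the way between its two sides we turn to the calculation. Two conventions go on the board. Unless something else is named, barriers are counted from the complex of the two partners and given in electronic energy, in the gas phase, at B3LYP-D3(BJ)/def2-SVP. In addition, by bond order is meant the Wiberg bond order in the IAO basis.

What are the distances from N2 to C3 and from N4 to C9 part of the way in? The point at 23% of the stretch of the path in which the bonds change has an electronic energy at B3LYP-D3(BJ)/def2-SVP in the gas phase of 14.5 kcal/mol above the complex of the two partners, with 2.33 Å for N2-C3 (bond order 0.14), 2.48 Å for N4-C9 (0.12).

Where does the transition state lie on that stretch? 46% of the stretch of the path in which the bonds change lies before the transition state.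

How far have the two forming bonds come there? The two forming bonds have made 35% of their change in bond order at the transition state, on average: by that measure (under 40% early, over 60% late) it is early; where it lies on the way, in per cent of the stretch, is another measure.

And how high is the saddle point? The climb comes out as a 17.9 kcal/mol barrier at B3LYP-D3(BJ)/def2-SVP in the gas phase, in electronic energy, above the complex of the two partners. Beside it stands a 21.6 kcal/mol barrier at ωB97M-V/def2-TZVP//B3LYP-D3(BJ)/def2-SVP in the gas phase, in electronic energy, above the complex of the two partners.

Along the path the bonds change in one stage.

What do N2-C3 and N4-C9 look like once the saddle point is passed? The point at 77% of the stretch of the path in which the bonds change has an electronic energy at B3LYP-D3(BJ)/def2-SVP in the gas phase of 5.7 kcal/mol above the complex of the two partners, with 1.75 Å for N2-C3 (bond order 0.75), 1.86 Å for N4-C9 (0.72).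

At 77% of that stretch the path is not yet at its end: the energy there lies 26.1 kcal/mol above the minimum at the product end of the path. Over the whole step we have a -20.4 kcal/mol reaction energy at B3LYP-D3(BJ)/def2-SVP in the gas phase, in electronic energy, between the minima at the two ends of the path.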